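Which bonds have to be made and broken in `CC1(C(F)(F)F)CC[C:3](=[O+:5][O-:9])[CH2:2]C1>>C[C@@]1(C(F)(F)F)CC[C:3]([O:5][OH:9])=[CH:2]C1`?

The step drawn here, read from left to right, is a 1,4-shift of a hydrogen from the syn alkyl group of a carbonyl oxide to its end oxygen. H2-O9 has to form, and H2-C2 has to break.

What does the reactant hold at these atoms? It is a carbonyl oxide built on a six-membered carbon ring. C3 is a ring atom, double-bonded to O5. O5 carries a formal positive charge and is bonded to the terminal O9, which carries a formal negative charge. C2 is a ring methylene carbon bonded to C3, and H2 is one of its two hydrogens. The ring carbon three bonds from C3 bears a methyl group and a trifluoromethyl group.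

What does the product hold at the same atoms? C2-C3 rises to a double bond, and C3-O5 drops to a single bond. C3 now bears a hydroperoxide group, in which O5 is the oxygen on the ring and O9 carries the former H2. Neither O5 nor O9 has a formal charge, and C2 has one hydrogen. The carbon with the methyl and trifluoromethyl groups is drawn with a defined configuration in the product and with none in the reactant.

One level serves throughout, B3LYP-D3(BJ)/def2-SVP, and the energies are electronic; nothing was optimised in a solvent model: the gas-phase geometries are kept, and the energy in such a model is computed on them as they are; a barrier is counted from the reactant at its lowest located minimum. The barrier of this step is 14.7 kcal/mol in the gas phase, 16.3 kcal/mol in a conductor-like polarizable continuum model of toluene, a shift of +1.6 kcal/mol with the change of medium. Among the steps counted for the class, 63 in all, a median shift of +1.0 kcal/mol is found, and a span of +0.5 kcal/mol to +1.6 kcal/mol for eight of ten; this step, itself not counted, lies at the upper edge of that span. For a further step that belongs to this class, the barrier in the gas phase plus 1.0 kcal/mol serves as the estimate of the one in the conductor-like model of toluene, the margin being 0.6 kcal/mol (so far does the span reach from its median); no error of a continuum model is in that margin, only the spread of the shift; with 0.6 kcal/mol of margin on 1.0 kcal/mol, eight cases of ten share the sign of the shift, while its size runs from +0.5 kcal/mol to +1.6 kcal/mol: which way is settled, how far is not. Worked through for this step, 14.7 kcal/mol plus 1.0 kcal/mol equals 15.7 kcal/mol; computed in the conductor-like model of toluene, the barrier is 16.3 kcal/mol, and that leaves 0.6 kcal/mol, inside the margin; had nothing been added, 1.6 kcal/mol would lie between the two.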